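In `C=CC[N+:1](=[CH2:5])[O-:6].C[Se][CH:8]=[CH2:7]>>C=CC[N:1]1[CH2:5][CH2:7][C@H:8]([Se]C)[O:6]1` two bonds have to be made, C5-C7 and O6-C8, and no bond has to be broken outright. The step drawn here, read from left to right, is a 1,3-dipolar cycloaddition of a nitrone to an alkene. In the nitrone, N1 bears a formal positive charge. It is joined by a double bond to the methylene carbon C5, by a single bond to O6, which bears a formal negative charge, and by a single bond to the allyl group. That allyl group holds a terminal carbon-carbon double bond of its own, which carries no label and stands unchanged on both sides of the drawn reaction. The alkene partner is methyl vinyl selenide. Its double bond joins the terminal methylene carbon C7 to C8, which holds one hydrogen and the methylseleno group, attached through selenium. The labels pair the ends of the two molecules: C5 meets C7, the carbon with two hydrogens, and O6 meets C8, the carbon with selenium on it. C5-N1 drops to a single bond, and C7-C8 drops to a single bond. N1-O6 is drawn single on both sides. New in the product is a saturated ring of five atoms, N1, C5, C7, C8 and O6, closed by the two new bonds. N1 now bears no formal charge, and O6 bears none either. C8 is now a stereocentre, drawn as one configuration, and carries hydrogen, the methylseleno group, O6 and C7. Barriers from the separated molecules, in electronic energy, in the gas phase, on geometries optimised at B3LYP-D3(BJ)/def2-SVP. This step's numbers are for its endo transition state. From M06-2X/def2-TZVP to ωB97M-V/def2-TZVP this step's barrier goes from 13.2 kcal/mol to 12.1 kcal/mol: by -1.1 kcal/mol. Of its class 299 steps are computed alike: for them that move has a median of -0.7 kcal/mol, and eight of ten lie between -1.3 kcal/mol and -0.2 kcal/mol: this step lies inside that span. Add the class's median to a barrier at M06-2X/def2-TZVP: in eight of ten or more of these steps the sum lay within 0.6 kcal/mol of the barrier at ωB97M-V/def2-TZVP; on a next step of the class allow for as much. For this step too the sum came within the allowance: 12.5 kcal/mol, 0.4 kcal/mol from its barrier at ωB97M-V/def2-TZVP.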